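The methyl member is drawn as `C[Si](C)(C)[C:5](=[O:9])[CH:1]=[C:4]=[O:8].C[C:10]#[CH:7]>>C[Si](C)(C)[c:5]1[o:9][c:10](C)[cH:7][c:4](=[O:8])[cH:1]1`, and the methoxy member as `C[Si](C)(C)[C:5](=[O:9])[CH:1]=[C:4]=[O:8].CO[C:10]#[CH:7]>>CO[c:10]1[o:9][c:5]([Si](C)(C)C)[cH:1][c:4](=[O:8])[cH:7]1`. The two reactions drawn here belong to one class: read from left to right, each is a [4+2] cycloaddition of an alpha-oxoketene with an alkyne to a 4H-pyran-4-one.

The one change between the two structures is the group on C10 of the alkyne: the methyl member has a methyl group there, and the methoxy member has a methoxy group, attached through its oxygen. In both members the alkyne is terminal, with hydrogen on C7. The other molecule is the same alpha-oxoketene in both. C5 carries a trimethylsilyl group and the carbonyl oxygen O9, and it is joined to C1, which bears hydrogen. C1 is double-bonded to C4, which holds O8. Two bonds form in each reaction, O9-C10 and C4-C7, and no bond breaks. O9-C5 drops to a single bond, C1-C4 drops to a single bond, C5-C1 rises to a double bond, and the triple bond C10-C7 becomes a double bond. C10 gains a bond, so the varied group sits directly on a reacting atom. Each product is a six-membered ring holding one oxygen. The ring runs O9, C10, C7, C4, C1, C5 and back to O9, with O8 as the carbonyl oxygen on C4.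

A gap is called only where it is larger than 1.0 kcal/mol; each structure is the one optimised in the gas phase, and the solvent model is laid on it by a single point; both members' barriers are counted from the separated molecules; the numbers compared are electronic energies at B3LYP-D3(BJ)/def2-SVP. For the methyl member the barrier in the gas phase is 11.8 kcal/mol, for the methoxy member it is 3.1 kcal/mol: the two lie 8.7 kcal/mol apart, and the methoxy member has the lower barrier. The methyl member's barrier stands at 14.7 kcal/mol and the methoxy member's at 6.2 kcal/mol in a conductor-like polarizable continuum model of acetonitrile: the methoxy member has the lower one, by 8.5 kcal/mol. Between the gas phase and the conductor-like model of acetonitrile the two barriers move by +2.9 kcal/mol (the methyl member) and +3.1 kcal/mol (the methoxy member); the gap between the two, counted as the methoxy member's barrier less the methyl member's, changes from -8.7 kcal/mol to -8.5 kcal/mol, by 0.2 kcal/mol. Across 299 counted pairs of 216 reactions in this class, a barrier's move has a median size of 2.6 kcal/mol, a gap's move one of 0.4 kcal/mol, and eight of ten gaps move by no more than 0.7 kcal/mol; of the 196 pairs whose gap is called in the gas phase, the order is kept in the conductor-like model of acetonitrile by 170, turned round by 2 and too close to call for 24; the count holds this pair too. For a further pair of this class, carry the gap over from the gas phase to the conductor-like model of acetonitrile unchanged and allow 0.7 kcal/mol, which covers eight cases of ten; a barrier by itself moves by 2.6 kcal/mol in the median, at least twice as far as a gap (0.4 kcal/mol); these numbers leave aside how near the continuum model comes to the truth. The gap of this pair moves by 0.2 kcal/mol, which lies within the 0.7 kcal/mol of eight in ten; the order of the two holds, with the methoxy member the lower in the gas phase as in the conductor-like model of acetonitrile.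

How often such an estimate holds was counted on some computed cases of the class; for further cases it may hold less often.

On the same geometries the more reliable ωB97M-V/def2-TZVP gives gas-phase barriers of 19.7 kcal/mol for the methyl member and 10.4 kcal/mol for the methoxy member.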